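Notes on this one, starting from the groups at the reacting atoms as drawn: in `[CH:8]#[N+:5][NH-:2].CN(c1ccccc1)[C:6]#[N:4]>>CN(c1ccccc1)[c:6]1[nH:2][n:5][cH:8][n:4]1` the left molecule is a three-atom chain, with one hydrogen on the carbon end C8, one hydrogen and the formal negative charge on the nitrogen end N2, and the formal positive charge on the central N5. As drawn, from left to right, this step is a 1,3-dipolar cycloaddition of a nitrile imine to a nitrile. In the other molecule, `CN([C:6]#[N:4])c1ccccc1`, the cyano carbon C6 is bonded to an amine nitrogen carrying a methyl group and a phenyl ring, and the cyano nitrogen N4 is the terminal atom. Two bonds form: C8-N4 joins the carbon end of the chain to the cyano nitrogen, and N2-C6 joins its nitrogen end to the cyano carbon. The triple bonds C8-N5 and N4-C6 of the drawing are ring bonds in the product. New in `CN(c1ccccc1)[c:6]1[n:4][cH:8][n:5][nH:2]1` is a five-membered ring, running C6, N2, N5, C8, N4, with the amine nitrogen on C6 and one hydrogen each on N2 and C8; the formal charges are gone. Electronic energies in the gas phase, barriers from the separated molecules; both levels on geometries from B3LYP-D3(BJ)/def2-SVP. At B3LYP-D3(BJ)/def2-SVP this step's barrier is 6.7 kcal/mol, at ωB97M-V/def2-TZVP 9.5 kcal/mol: a move by +2.8 kcal/mol. Of its class 39 steps are computed alike: for them that move has a median of +3.8 kcal/mol, and eight of ten lie between +2.6 kcal/mol and +4.9 kcal/mol: this step lies inside that span. For a next step computed alike expect the barrier at ωB97M-V/def2-TZVP within 1.2 kcal/mol of its barrier at B3LYP-D3(BJ)/def2-SVP plus the class's median: the sum lay that near in eight of ten or more of the steps counted. This step itself: 6.7 kcal/mol at B3LYP-D3(BJ)/def2-SVP against 9.5 kcal/mol at ωB97M-V/def2-TZVP, 2.8 kcal/mol apart; with the median added 10.5 kcal/mol, 1.0 kcal/mol apart: within the allowance. This step belongs to the 39 steps counted.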